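The reactant `C/[N:9]=[C:4](/N)[C:8](=O)[NH:5]O` is an open chain. C4 is an amidine carbon: it is double-bonded to N9, which carries a methyl group, it bears an amino group, and it is bonded to the carbonyl carbon C8. C8 in turn holds its oxygen and N5, and N5 carries one hydrogen and a hydroxyl group. The product `C[N:9]1[C:8](=O)[C@:4]1(N)[NH:5]O` is a three-membered ring made of N9, C8 and C4, with the carbonyl kept on C8 and with both the amino group and the hydroxyamino group now on C4.

Setting the two drawings side by side gives the list of changes. N5-C8 breaks. N5-C4 forms, so the hydroxyamino group sits on the neighbouring carbon in the product. C8-N9 forms, and that closes the small ring. C4-N9 drops to a single bond. The four reacting atoms, N5, C4, N9 and C8, make up a ring of four at the saddle point.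

What does the geometry there look like? How close has N9 come to C8, and where does N5 sit between its old carbon and its new one? The calculation gives lengths of 1.81 Å for N5-C4 and 1.47 Å for C8-N9 and 1.74 Å for N5-C8 at the transition state.

Distances alone do not say how far each bond has changed, and for that a bond-order measure is needed: bond orders are Wiberg bond orders in the IAO basis and charges are IAO charges, at B3LYP-D3(BJ)/def2-SVP on the data set's geometries. Which of the two new bonds has come further? The calculation finds that at the transition state, N5-C4 is less advanced than C8-N9. In shares of the whole change, C8-N9 has made 66% of its change in bond order at the transition state, and N5-C4 has made 48% of its change in bond order. For the bond that is given up, N5-C8 has made 56% of its change in bond order. What is left of the former double bond? The calculation gives C4-N9 with a bond order of 1.11. As to where the saddle point stands between the two sides, the transition state is central.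

Now to the cost of squeezing an open chain into this small ring while a nitrogen group changes carbons. A word on conventions comes before the energies: barriers are counted from the reactant as the data set optimised it on its own; unless something else is named they are given in electronic energy, in the gas phase, at B3LYP-D3/TZVP. The energies are the RGD1 data set's own, at B3LYP-D3/TZVP; the set assigned the saddle point to this reaction with a trained classifier and reports no path followed from it at a DFT level; bond orders and charges are ours, at B3LYP-D3(BJ)/def2-SVP on the data set's geometries. How high is the climb? The calculation gives a 101.9 kcal/mol barrier in electronic energy at B3LYP-D3/TZVP in the gas phase (above the reactant as the data set optimised it on its own). How do the two sides compare? The calculation gives a reaction energy of 44.5 kcal/mol in electronic energy at B3LYP-D3/TZVP in the gas phase (between the molecules of the two sides, each as the data set optimised it on its own). For the back reaction, ring opening with the hydroxyamino group returned to C8, the calculation gives a reverse barrier of 57.4 kcal/mol in electronic energy at B3LYP-D3/TZVP in the gas phase (above the product as the data set optimised it on its own).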